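Two molecules meet in this step, and the groups on and next to their reacting atoms can be read off as drawn: `Cl/[CH:6]=[CH:5]/[CH:8]=[CH2:1].N#C/[CH:2]=[CH:9]\C#N>>N#C[C@H:2]1[CH2:1][CH:8]=[CH:5][C@@H:6](Cl)[C@H:9]1C#N`. The step drawn here, read from left to right, is a Diels-Alder reaction.

What does each molecule carry? The diene is a chain of four carbons in the sequence C6, C5, C8, C1, with double bonds at C6-C5 and C8-C1. Its end atom C6 bears a chlorine atom and one hydrogen, and its other end, C1, is a methylene end with two hydrogens. The inner atoms C5 and C8 bear one hydrogen each. The chlorine atom and the rest of the chain stand trans across C6-C5. The other molecule has only two carbons between its groups, C2 and C9, joined by a double bond. Each of them bears one cyano group and one hydrogen, and the two cyano groups stand cis across C2-C9.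

Which bonds join the two molecules? Two bonds form. C1-C2 forms between the methylene end and one cyano-bearing carbon. C6-C9 forms between the chlorine-bearing carbon and the other cyano-bearing carbon.

What happens to the bonds already there? C1-C8 drops to a single bond, C5-C6 drops to a single bond, C2-C9 drops to a single bond, and C8-C5 rises to a double bond.

What shape does the saddle point take? There the reacting atoms form a ring of six atoms, and the transition state is endo.

What is new in the product? A six-membered carbon ring now stands, with one double bond, C8-C5. C2 and C9 bear a cyano group each, C6 bears the chlorine atom, and C1 is a ring methylene.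

Barriers from the separated molecules, in electronic energy, in the gas phase, on geometries optimised at B3LYP-D3(BJ)/def2-SVP. Between B3LYP-D3(BJ)/def2-SVP and ωB97M-V/def2-TZVP this step's barrier moves by +5.9 kcal/mol: from 12.1 kcal/mol to 18.0 kcal/mol. That move has a median of +6.7 kcal/mol in its class (3,831 steps computed alike) and runs from +4.2 kcal/mol to +8.0 kcal/mol in eight of ten: this step lies inside that span. What to allow for on a next step of this class computed alike: 2.5 kcal/mol around the barrier at B3LYP-D3(BJ)/def2-SVP with the class's median added, as in eight of ten or more of these steps. On this step itself 12.1 kcal/mol with the median added gives 18.8 kcal/mol, 0.8 kcal/mol from the 18.0 kcal/mol at ωB97M-V/def2-TZVP: within that allowance.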